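The forecaster thought at once of the ring carbon that bears the chlorine. I write the step down as drawn: `[Cl:9][c:7]1cc2n(c(nc2cc1SCC)Cc1ccc(cc1)OCC)CC1CCOCC1.C[S-:4]>>C(C)Sc1cc2c(n(c(n2)Cc2ccc(cc2)OCC)CC2CCOCC2)c[c:7]1[S:4]C.[Cl-:9]`. The change drawn is an attack of an anionic nucleophile at a halogen-bearing aromatic carbon.

I read the drawing for myself. The benzene ring that bears the chlorine is fused to a five-membered ring with two nitrogens. An ethylthio group stands on the ring carbon next to C7. The substrate is neutral. The methanethiolate carries a formal negative charge on S4. In the product, S4 is bonded to C7 and keeps its methyl group, and Cl9 stands alone as chloride. C7-S4 forms and C7-Cl9 breaks. That much I can commit to from the structures.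

Now I follow the forecaster's reasoning, one thought at a time. The forecaster judged that the ring had no strong acceptor group. The forecaster judged the thiolate to be a soft and fairly stabilised anion. It reasoned that this anion would be no strong nucleophile toward an unactivated ring carbon. It reasoned that the forming bond would repay the disturbed ring only in part. The forecaster inferred its barrier from these thoughts.

Next comes the geometry. The forecaster expected a fairly central transition state. The forecaster reasoned that the ring could hold little charge, so chloride would be leaving as sulfur arrived. The forecaster pictured C7-Cl9 as stretched beyond its length in the reactant. The forecaster pictured C7-S4 as longer than in the product.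

I now have three items to check: one barrier and two distances. I turn to the calculation.

Both energies and geometries stem from OrbMol v2, which is a neural network potential. Gas-phase free energy (298 K, 1 atm, low modes treated after Grimme) is meant, measured from the complex of the two partners, unless said otherwise.

I begin with the two sides of the step. The calculation gives a -34.3 kcal/mol reaction energy from start to end of the path, the products staying together as one complex. Now the height I care about. The reactants face a barrier of 25.1 kcal/mol. The blind guess of 27.0 kcal/mol for the barrier ended up 1.9 kcal/mol too high. A single starting conformer lies behind the barrier.

I move to the bonds at the transition state. Charges and Wiberg bond orders come from GFN2-xTB. There I find C7-S4 with a bond order of 0.42 at the saddle point and C7-Cl9 with a bond order of 0.90.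

Distances are next, and I take the sulfur side now. The product has C7-S4 measuring 1.77 Å at the path's product end, and the optimised saddle point shows a C7-S4 length of 2.29 Å in the transition state. The forecast of 2.10 Å for C7-S4 ended up 0.19 Å too short.

One item remains, the chlorine side. The reactant has C7-Cl9 measuring 1.74 Å at the reactant end, and the saddle point has C7-Cl9 measuring 1.81 Å in the transition structure. The forecast of 2.15 Å for C7-Cl9 came out 0.34 Å too long. The potential was trained to match ωB97M-V in def2-TZVPD. To agree with DFT on similar steps, the energy of the saddle point was lowered by three tenths of a kcal/mol.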